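As drawn in `O=C1CC[N+:7](=[CH2:1])[N-:5]1.C[C:2]#[C:8]CC#N>>C[C:2]1=[C:8](CC#N)[N:5]2C(=O)CC[N:7]2[CH2:1]1`, C2 of the carbon-carbon triple bond bears a methyl group and C8 bears a cyanomethyl group, whose nitrile stands one methylene carbon away from C8. This open-chain partner is an internal alkyne with a nitrile at the end of its chain. The cyclic partner has a five-membered ring that holds two adjacent nitrogen atoms, a carbonyl group and two methylene groups. In it, N7 carries the formal positive charge and a double bond to the exocyclic methylene carbon C1, while N5 carries the formal negative charge and stands directly next to the carbonyl carbon. C1 and N5 are the two ends of the chain C1, N7, N5. In the reaction, C1-C2 forms between the methylene end and the methyl-bearing alkyne carbon, and N5-C8 forms between the anionic nitrogen and the carbon with the cyanomethyl group. C1-N7 drops to a single bond, and C2-C8 drops to a double bond. The product holds a new five-membered ring. Its atoms are C1, C2, C8, N5 and N7, and both formal charges are gone. This reaction's class has a card (a summary in numbers, counted over reactions of one class), which rests on 30 reactions of our own computing; each is, as drawn, a 1,3-dipolar cycloaddition of an azomethine imine to an alkyne; these reactions all pair an azomethine imine with ethyne or a disubstituted alkyne. All energies here are electronic, at ωB97M-V/def2-TZVP//B3LYP-D3(BJ)/def2-SVP in the gas phase, and a barrier is measured from the separated molecules. The card's median barrier is 11.4 kcal/mol, and eight of ten of its barriers lie between 8.5 kcal/mol and 13.8 kcal/mol. Tried on its own members, each left out in turn, the median of the others misses the calculated barrier by 1.9 kcal/mol on the mean; 53% of these estimates lie within two kcal/mol. Estimated from the other members alone, this reaction's barrier is 11.5 kcal/mol. For this reaction the calculation gives a barrier of 8.9 kcal/mol. That lies inside the span of the card's middle eight tenths. At 2.6 kcal/mol too high, the estimate's miss is larger than the card's mean error of 1.9 kcal/mol. At the saddle point, the card has C1-C2 between 2.11 Å and 2.28 Å in eight of ten reactions and estimates 2.17 Å; calculated: 2.16 Å; the card has N5-C8 between 2.30 Å and 2.55 Å in eight of ten reactions and estimates 2.40 Å; calculated: 2.31 Å.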